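Start with the groups on the reacting atoms, and read them off the drawing: `O=Cc1ccc([C:9]#[N+:7][S-:3])cc1.N#C[C:2]#[C:6]C#N>>N#C[c:2]1[c:9](-c2ccc(C=O)cc2)[n:7][s:3][c:6]1C#N`. As drawn, from left to right, this step is a 1,3-dipolar cycloaddition of a nitrile sulfide to an alkyne.

What sits at C9? A benzene ring, and para to C9 on that ring stands an aldehyde group. C9 is joined to N7 by a triple bond. N7 carries a formal positive charge and is bonded to S3, which carries the formal negative charge and has no further partner. You can take C9, N7 and S3 as a chain of three atoms, with C9 and S3 as its ends. And the alkyne? Its carbons C2 and C6 are joined by a triple bond, and each of them carries one cyano group and no hydrogen. Which bonds must form? Two: C9-C2 joins one end of the chain to one alkyne carbon, and S3-C6 joins the other end to the other alkyne carbon. What do you see at the triple bonds? C9-N7 is drawn triple in the nitrile sulfide and stands as a ring bond in the product. C2-C6 is drawn triple in the alkyne and also stands as a ring bond in the product. The product as drawn has no formal charge on any atom. How large is its new ring? It has five members: one sulfur, one nitrogen and three carbons, with the sulfur and the nitrogen adjacent.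

The level is B3LYP-D3(BJ)/def2-SVP throughout, and the kind of energy is electronic; barriers are heights above the separated molecules; nothing was optimised in a solvent model: the gas-phase geometries are kept, and the energy in such a model is computed on them as they are. From the gas phase to a conductor-like polarizable continuum model of toluene this step's barrier goes from 2.6 kcal/mol to 2.8 kcal/mol; the shift with the change of medium is +0.2 kcal/mol. Among the steps counted for the class, 413 in all, the median shift of the barrier is +1.3 kcal/mol; eight of ten lie between +1.0 kcal/mol and +2.0 kcal/mol; this step, itself counted, lies below that span. Should a further step of the class come up, add 1.3 kcal/mol to its barrier in the gas phase to estimate the one in the conductor-like model of toluene, in most cases within 0.7 kcal/mol (so far does the span reach from its median); such a margin leaves the continuum model's own error aside; with 0.7 kcal/mol of margin on 1.3 kcal/mol, eight cases of ten share the sign of the shift, while its size runs from +1.0 kcal/mol to +2.0 kcal/mol. With this step's own numbers the rule reads 2.6 kcal/mol plus 1.3 kcal/mol, or 3.9 kcal/mol; in the conductor-like model of toluene the calculation finds 2.8 kcal/mol; the two lie 1.1 kcal/mol apart, outside the margin; without the 1.3 kcal/mol of the rule the gap is 0.2 kcal/mol, the smaller of the two: here the 1.3 kcal/mol takes the estimate further off.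

How often such an estimate holds was counted on some computed cases of the class; for further cases it may hold less often.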